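How much does the barrier of this step depend on the level of theory?

The ring to watch is the one that the reacting atoms form at the saddle point, six atoms in all, in this step: `CC(=O)/[CH:5]=[CH:6]/[CH:1]=[CH2:4].C/[N:2]=[CH:7]/C1CC1>>CC(=O)[C@H:5]1[CH:6]=[CH:1][CH2:4][C@@H:7](C2CC2)[N:2]1C`. Walk round it and you pass C4, C1, C6, C5, N2 and C7, and then you are back at C4.

As drawn, from left to right, this step is a hetero-Diels-Alder reaction of a diene with a heterodienophile.

Now read the drawing. C4 is the terminal methylene carbon of the chain, C5 carries the carbonyl group, C7 carries the cyclopropyl group, and N2 carries the methyl group. Two bonds form: C4-C7 forms at one side of the ring, and C5-N2 forms at the other. C7-N2 drops to a single bond. C4-C1 drops to a single bond, C6-C5 drops to a single bond, and C1-C6 rises to a double bond. The saddle point is endo, with the carbonyl group on C5 turned s-trans to the reacting C6-C5 double bond.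

All of the geometries come from one level, B3LYP-D3(BJ)/def2-SVP, in gas phase. The saddle point and the minima on both sides were optimised there, and every other level is a single point on those geometries. What does each other level do to the barrier? And what barrier does each of them give?

Energies are given in electronic energy at B3LYP-D3(BJ)/def2-SVP in the gas phase and a barrier is counted from the separated molecules, unless something else is named.

Take the shifts one at a time. The first level changes the basis set alone, and in electronic energy in the gas phase, the change from B3LYP-D3(BJ)/def2-SVP to B3LYP-D3(BJ)/6-31G(d)//B3LYP-D3(BJ)/def2-SVP moves the barrier, counted from the separated molecules, by 0.6 kcal/mol: the two values count as about the same. The next two levels belong to one family, and for the first of that pair, in electronic energy in the gas phase, the change from B3LYP-D3(BJ)/def2-SVP to M06-2X/6-311+G(d,p)//B3LYP-D3(BJ)/def2-SVP raises the barrier, counted from the separated molecules, by 2.8 kcal/mol. For its partner, in electronic energy in the gas phase, the change from B3LYP-D3(BJ)/def2-SVP to M06-2X/def2-TZVP//B3LYP-D3(BJ)/def2-SVP raises the barrier, counted from the separated molecules, by 4.8 kcal/mol. The last two levels form a further pair, and here in electronic energy in the gas phase, the change from B3LYP-D3(BJ)/def2-SVP to ωB97X-D/def2-SVP//B3LYP-D3(BJ)/def2-SVP raises the barrier, counted from the separated molecules, by 2.7 kcal/mol. For the second of them, in electronic energy in the gas phase, the change from B3LYP-D3(BJ)/def2-SVP to ωB97X-D/def2-TZVP//B3LYP-D3(BJ)/def2-SVP raises the barrier, counted from the separated molecules, by 6.9 kcal/mol.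

Now the barriers themselves, in the same order. The starting point is a barrier of 21.3 kcal/mol above the separated molecules, in electronic energy at B3LYP-D3(BJ)/def2-SVP in the gas phase. Beside it stands a barrier of 21.9 kcal/mol above the separated molecules, in electronic energy at B3LYP-D3(BJ)/6-31G(d)//B3LYP-D3(BJ)/def2-SVP in the gas phase. The first pair opens with a barrier of 24.1 kcal/mol above the separated molecules, in electronic energy at M06-2X/6-311+G(d,p)//B3LYP-D3(BJ)/def2-SVP in the gas phase. Its partner gives a barrier of 26.1 kcal/mol above the separated molecules, in electronic energy at M06-2X/def2-TZVP//B3LYP-D3(BJ)/def2-SVP in the gas phase. The last pair opens with a barrier of 24.0 kcal/mol above the separated molecules, in electronic energy at ωB97X-D/def2-SVP//B3LYP-D3(BJ)/def2-SVP in the gas phase. It closes with a barrier of 28.2 kcal/mol above the separated molecules, in electronic energy at ωB97X-D/def2-TZVP//B3LYP-D3(BJ)/def2-SVP in the gas phase.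

And what separates the two ends of the path, the two reactants on one side and the ring `CC(=O)[C@H]1C=CC[C@@H](C2CC2)N1C` on the other? Go through the levels once again. The list begins with a reaction energy of -27.4 kcal/mol between the separate, relaxed molecules of the two sides, in electronic energy at B3LYP-D3(BJ)/def2-SVP in the gas phase. Next stands a reaction energy of -24.7 kcal/mol between the separate, relaxed molecules of the two sides, in electronic energy at B3LYP-D3(BJ)/6-31G(d)//B3LYP-D3(BJ)/def2-SVP in the gas phase. The first pair has a reaction energy of -29.9 kcal/mol between the separate, relaxed molecules of the two sides, in electronic energy at M06-2X/6-311+G(d,p)//B3LYP-D3(BJ)/def2-SVP in the gas phase. Its partner has a reaction energy of -27.6 kcal/mol between the separate, relaxed molecules of the two sides, in electronic energy at M06-2X/def2-TZVP//B3LYP-D3(BJ)/def2-SVP in the gas phase. The last pair starts from a reaction energy of -36.5 kcal/mol between the separate, relaxed molecules of the two sides, in electronic energy at ωB97X-D/def2-SVP//B3LYP-D3(BJ)/def2-SVP in the gas phase. Its second member gives a reaction energy of -27.7 kcal/mol between the separate, relaxed molecules of the two sides, in electronic energy at ωB97X-D/def2-TZVP//B3LYP-D3(BJ)/def2-SVP in the gas phase.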